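`C[N:1]=[N+:2]=[N-:9].C[C:6]#[C:3]c1ccccc1Cl`

N1-C3 and N9-C6 are the two bonds to make and none is to break, as this drawing has it: `C[N:1]=[N+:2]=[N-:9].C[C:6]#[C:3]c1ccccc1Cl>>C[n:1]1[n:2][n:9][c:6](C)[c:3]1-c1ccccc1Cl`. As drawn, from left to right, this step is a 1,3-dipolar cycloaddition of an azide to an alkyne.

What are the two molecules on the left? One is methyl azide, `C[N:1]=[N+:2]=[N-:9]`: a chain of three nitrogens, N1, N2 and N9, with a methyl group on N1, a formal positive charge on N2 and a formal negative charge on N9. The other is the alkyne `C[C:6]#[C:3]c1ccccc1Cl`, whose triple bond C3-C6 carries a methyl group on C6 and an ortho-chlorophenyl group on C3.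

What stands on the right? One molecule, `Cc1nnn(C)c1-c1ccccc1Cl`, a neutral triazole. Its ring has five atoms, three nitrogens and two carbons.

What has become of the bonds between the old partners? N1-N2, N2-N9 and C3-C6 stand in the triazole as ring bonds. The product has no triple bond and no formal charge.

What sits at the two new bonds? N1-C3 joins a nitrogen bearing a methyl group to a carbon bearing the chlorophenyl group. N9-C6 joins the bare end nitrogen of the azide to a carbon bearing a methyl group.

Reaction energies are differences between the separate, relaxed molecules of the two sides; all energies are electronic energies in the gas phase; the geometries come from B3LYP-D3(BJ)/def2-SVP and stay the same at both levels. The reaction energy of this step is -64.0 kcal/mol at B3LYP/def2-SVP, -72.5 kcal/mol at B3LYP-D3(BJ)/def2-SVP; that is a shift of -8.5 kcal/mol.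

Among the 427 steps counted for this class, the shift has a median of -6.7 kcal/mol, eight of ten from -8.2 kcal/mol to -5.3 kcal/mol; among those counted, this step lies under that span.

Given a further step of the class, the class's rule gives that step's reaction energy at B3LYP-D3(BJ)/def2-SVP as the one at B3LYP/def2-SVP less 6.7 kcal/mol, give or take 1.5 kcal/mol, that span's farthest reach from its median; it is the shift's spread that the margin measures: how near either level comes to the true value is another matter.

On this step: -64.0 kcal/mol less 6.7 kcal/mol gives -70.7 kcal/mol, against -72.5 kcal/mol at B3LYP-D3(BJ)/def2-SVP, 1.8 kcal/mol away, outside the margin.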